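In the alcohol `FC(F)[CH2:9][OH:3]` a difluoromethyl group sits directly on C9, the carbon that carries O3 and H9, and in the alcohol `COC[CH2:9][OH:3]` a methoxymethyl group stands in the same place. The partner in both reactions is the imine `C/[N:6]=[CH:5]/C1OCCO1`. For the difluoromethyl member the reaction as drawn is `FC(F)[CH2:9][OH:3].C/[N:6]=[CH:5]/C1OCCO1>>FC(F)[CH:9]=[O:3].C[NH:6][CH2:5]C1OCCO1`. H9-C5 and H3-N6 form, H9-C9 and O3-H3 break, C9-O3 rises to a double bond and C5-N6 drops to a single bond. The alcohol ends as an aldehyde and the imine as an amine. The one change in structure thus stands on an atom that loses a bond.

The forecaster reasoned that the departure of H9 as a hydride would be the demanding half of the step. The forecaster expected the difluoromethyl group to pull density from C9 and to make H9 less hydridic. The forecaster argued that the methoxymethyl group would withdraw much more weakly. The forecaster thought that a more acidic hydroxyl in the difluoromethyl alcohol would ease the delivery of H3 to N6, but it judged this effect secondary. The forecaster expected a contact between the ether oxygen and the hydroxyl to lower the starting point of the methoxymethyl alcohol, and it judged that this would narrow the gap without reversing it. The forecaster concluded that the methoxymethyl member would have the lower barrier, and it guessed a size for the gap.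

Unless something else is named, an energy here is an electronic energy at ωB97M-V/def2-TZVP on geometries from B3LYP-D3(BJ)/def2-SVP in the gas phase and a barrier is counted from the separated molecules. As to the ranking of the two members, the blind forecast that the methoxymethyl member would have the lower barrier does not hold: the barrier in electronic energy above the separated molecules at ωB97M-V/def2-TZVP//B3LYP-D3(BJ)/def2-SVP in the gas phase for the methoxymethyl member, 31.4 kcal/mol, is higher than that for the difluoromethyl member, 28.1 kcal/mol. The blind forecast of 2.0 kcal/mol for the gap by which the methoxymethyl member would lie below the other, both barriers taken in electronic energy above the separated molecules at ωB97M-V/def2-TZVP//B3LYP-D3(BJ)/def2-SVP in the gas phase, came out 5.3 kcal/mol too large. The barrier in electronic energy above the separated molecules at ωB97M-V/def2-TZVP//B3LYP-D3(BJ)/def2-SVP in the gas phase of the methoxymethyl member lies 3.3 kcal/mol above that of the difluoromethyl member.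

For the transition states, by bond order is meant the Wiberg bond order in the IAO basis, by charge the IAO charge, at B3LYP-D3(BJ)/def2-SVP. The carbon that bears the changed group also bears H9, and the questions begin at H9-C9 and H9-C5. The two members are about the same in the H9-C5 distance, the H9-C9 distance, the charge on H9, the charge on O3, the charge on H3 and the charge on C5, all at the transition state. For the hydrogen moving between the two carbons, at the transition state of the difluoromethyl member, H9-C9 and H9-C5 are about equally far along, and at the transition state of the methoxymethyl member, H9-C9 and H9-C5 are about equally far along.

The next place to look is the hydroxyl group on the same carbon. There, O3-H3 at the transition state of the difluoromethyl member, 1.40 Å, is longer than that bond at the transition state of the methoxymethyl member, 1.31 Å. At the nitrogen end of that proton's path, H3-N6 at the transition state of the difluoromethyl member, 1.13 Å, is shorter than that bond at the transition state of the methoxymethyl member, 1.17 Å. The charge on N6 at the transition state of the difluoromethyl member, -0.27 e, is more positive than that at the transition state of the methoxymethyl member, -0.30 e. Set against the carbon side, at the transition state of the difluoromethyl member, O3-H3 is further along than H9-C9, and O3-H3 is further along than H9-C9 at the transition state of the methoxymethyl member. Along the path, the transition state is central in both members.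

At the end of the step, the reaction energy in electronic energy between the separate, relaxed molecules of the two sides at ωB97M-V/def2-TZVP//B3LYP-D3(BJ)/def2-SVP in the gas phase for the difluoromethyl member, 1.1 kcal/mol, is higher than that for the methoxymethyl member, -2.9 kcal/mol. On the geometries' own functional, the barrier in electronic energy above the separated molecules at B3LYP-D3(BJ)/def2-SVP in the gas phase for the difluoromethyl member, 15.2 kcal/mol, is lower than that for the methoxymethyl member, 19.6 kcal/mol.

How does the barrier go with the O3-H3 distance at the transition state?

In this pair the lower barrier in electronic energy above the separated molecules at ωB97M-V/def2-TZVP//B3LYP-D3(BJ)/def2-SVP in the gas phase goes with the longer O3-H3 distance at the transition state.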